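`C[C@H:2]1[CH:5]=[C:6](C2CCC2)[CH2:7][S:3]1(=O)=O>>C/[CH:2]=[CH:5]/[C:6](C1CCC1)=[CH2:7].O=[S:3]=O`

`CC(C)O[C:6]1=[CH:5][C@H:2](C)[S:3](=O)(=O)[CH2:7]1>>CC(C)O[C:6](/[CH:5]=[CH:2]/C)=[CH2:7].O=[S:3]=O`

The two reactions shown share their class: either one, taken from left to right as drawn, is a cheletropic loss of sulfur dioxide from a 3-sulfolene to a diene.

Same in both members: the left-hand side is one molecule, a five-membered ring holding a sulfur atom and one carbon-carbon double bond. The ring reads S3, C2, C5, C6, C7, back to S3; S3 carries two oxygens, C2 is a stereocentre with a methyl group, and the ring double bond is C5-C6. The right-hand side is two molecules: sulfur dioxide, holding S3, and an open-chain diene, holding C2, C5, C6 and C7 in a row.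

The changes, once for both: C2-S3 and C7-S3 break, so the ring is gone. C2-C5 rises to a double bond, drawn trans, and C6-C7 rises to a double bond, with C7 now a methylene end. C5-C6 drops to a single bond.

The one changed group stands on C6: in the cyclobutyl member a cyclobutyl ring, joined through one of its ring carbons; in the isopropoxy member an isopropoxy group, joined through its oxygen. On both sides it sits directly on an atom whose bonds change, with C5-C6 and C6-C7 both ending there. On the left, C6 is next to C7, which is bonded to S3. On the right, C6 is an inner diene carbon.

Either member's reaction energy is a difference between the separate, relaxed molecules of the two sides: right-hand side less left-hand side; the four numbers rest on the structures optimised at B3LYP-D3(BJ)/def2-SVP; what is compared throughout is the electronic reaction energy in the gas phase; which member has the lower, that is the more negative, reaction energy is said only for differences above 1.0 kcal/mol.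

At B3LYP-D3(BJ)/def2-SVP the cyclobutyl member shows a reaction energy of 10.0 kcal/mol, the isopropoxy member one of 7.7 kcal/mol, so that the isopropoxy member lies 2.3 kcal/mol lower.

The cyclobutyl member has a reaction energy of 14.1 kcal/mol at B3LYP-D3(BJ)/def2-TZVP, the isopropoxy member one of 12.3 kcal/mol: a difference of 1.8 kcal/mol, and the isopropoxy member lies lower.

The isopropoxy member's reaction energy less the cyclobutyl member's equals the energy of an exchange on paper, in which the isopropoxy member's reaction runs forwards and the cyclobutyl member's backwards.

As the level changes, the cyclobutyl member's reaction energy shifts by +4.1 kcal/mol, the isopropoxy member's by +4.6 kcal/mol; that takes the difference from -2.3 kcal/mol to -1.8 kcal/mol: a change of 0.5 kcal/mol.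

The count for this class covers 397 pairs built from 293 reactions: signs aside, the median is 4.3 kcal/mol for a reaction energy's shift and 0.5 kcal/mol for a difference's change, and 1.1 kcal/mol bounds the change in eight pairs out of ten; for the 300 pairs that can be ranked at B3LYP-D3(BJ)/def2-SVP, the ranking at B3LYP-D3(BJ)/def2-TZVP is the same in 274, reversed in none and too close to call in 26; this pair was itself counted.

In the case of one more pair from this class, the difference at B3LYP-D3(BJ)/def2-TZVP can be put equal to the one at B3LYP-D3(BJ)/def2-SVP, a rule that is off by 1.1 kcal/mol or less eight times out of ten; the lower member stays the lower in 274 of 300 pairs that can be ranked; for a single reaction energy the median shift is 4.3 kcal/mol, two times the difference's 0.5 kcal/mol or more; the 1.1 kcal/mol reflects how the differences scatter, not how accurate either level is.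

For this pair the rule is off by 0.5 kcal/mol, a miss within the 1.1 kcal/mol that covers eight pairs in ten; at B3LYP-D3(BJ)/def2-SVP as at B3LYP-D3(BJ)/def2-TZVP, the lower reaction energy belongs to the isopropoxy member.

How often such an estimate holds was counted on some computed cases of the class; for further cases it may hold less often.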